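Which bonds change when this molecule reacts, and what is its barrier?

As drawn, `C[CH:4](C)[C:8](C)(C)[N+:7](C)(C)[O-:6]>>C[C:4](C)=[C:8](C)C.C[N:7](C)[OH:6]` starts from a single molecule, `C[CH:4](C)[C:8](C)(C)[N+:7](C)(C)[O-:6]`, with two methyl groups and H4 on C4, and with two methyl groups and N7 on C8. As drawn, from left to right, this step is a Cope elimination.

C4 has three carbon neighbours, and H4 is the one hydrogen it bears. C8 is bonded directly to C4; its neighbours are three carbons and N7, and it bears no hydrogen. N7 has four bonds, to C8, to O6 and to its own two methyl groups, and it is drawn with a formal plus charge. O6 is bonded to N7 alone and is drawn with a formal minus charge, which leaves the reactant neutral as a whole. Along the drawn bonds, H4 and O6 are linked through C4, C8 and N7.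

Four bonds change in this step, all among these named atoms. H4-C4 breaks, and C8-N7 breaks. H4-O6 forms. C4-C8 rises to a double bond. The bond between N7 and O6 is drawn on both sides of the reaction, and each methyl group stays on the atom that bears it in the reactant.

The right-hand side holds two neutral molecules: `C[C:4](C)=[C:8](C)C`, in which C4 and C8 each bear two methyl groups on the new double bond, and `C[N:7](C)[OH:6]`, in which N7 bears two methyl groups and O6, with the former H4 now on O6.

B3LYP-D3(BJ)/def2-SVP, gas phase, for energies, geometries and harmonic frequencies alike; in this class one molecule passes through the saddle point, and both barriers count from the reactant at its lowest located minimum. The energy that vibrations keep at absolute zero, the zero-point energy, differs between starting point and saddle point: that difference is added. This reaction's barrier: 13.9 kcal/mol in electronic energy, 9.7 kcal/mol with zero-point energy; the correction is -4.2 kcal/mol. Over 63 counted reactions of the class: a median of -4.3 kcal/mol, -4.8 kcal/mol to -3.5 kcal/mol for four in five. For a further reaction of the class: its electronic barrier less 4.3 kcal/mol, margin 0.8 kcal/mol: enough in at least four of five counted reactions. For this reaction the median correction gives 9.6 kcal/mol, the computed barrier 9.7 kcal/mol: a gap of 0.1 kcal/mol, inside the margin. This step's electronic barrier is better taken from ωB97M-V/def2-TZVP, which on the same geometries gives 24.5 kcal/mol.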